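`CCC(=O)[C:5]1=[CH:6][O:1][C:9]1(C)C>>CCC(=O)[C:5]([CH:6]=[O:1])=[C:9](C)C`

`C[C:9]1(C)[O:1][CH:6]=[C:5]1c1ccc([N+](=O)[O-])cc1>>C[C:9](C)=[C:5](c1ccc([N+](=O)[O-])cc1)[CH:6]=[O:1]`

The two reactions drawn here belong to one class: read from left to right, each is a four-electron ring opening of a 2H-oxete.

The single change between the two structures is the group on C5: the propanoyl member carries a propanoyl group there, bonded through its carbonyl carbon, and the 4-nitrophenyl member carries a benzene ring, bonded to C5 through the ring carbon opposite the nitro group. Each reactant is built on a four-membered ring of one oxygen and three carbons, with one carbon-carbon double bond inside the ring. Around that ring, O1 is joined to C6, C6 to C5 by the double bond, C5 to C9, and C9 back to O1. C6 bears one hydrogen and C9 bears two methyl groups. In both reactions O1-C9 breaks and the ring opens there. No bond forms between atoms that were apart. O1-C6 rises to a double bond and C5-C9 rises to a double bond, while C6-C5 drops to a single bond. The varied group sits next to the bond that breaks: C5 is bonded to C9, one end of O1-C9, and is itself no end of that bond. C5 stands in both C5-C9 and C6-C5. Each product is an open-chain aldehyde: C6 and O1 make up the aldehyde group, C5 carries that group and the varied group, and C9 carries the two methyl groups. The product of the propanoyl member is also a ketone, its second carbonyl group standing on C5.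

Which barrier is the lower is said only for gaps over 1.0 kcal/mol; both members' barriers are counted from the reactant at its lowest located minimum; all barriers here come from one level, B3LYP-D3(BJ)/def2-SVP, in the gas phase; both kinds of energy rest on the geometries computed at B3LYP-D3(BJ)/def2-SVP, and the harmonic frequencies are computed there too; to get the zero-point-corrected energy, the harmonic vibrations' zero-point energy is added to the electronic energy. The propanoyl member comes to a barrier of 19.7 kcal/mol in electronic energy, the 4-nitrophenyl member to one of 23.6 kcal/mol; the gap is 3.9 kcal/mol, and the lower barrier is the propanoyl member's. In the zero-point-corrected energy one finds a barrier of 17.9 kcal/mol for the propanoyl member and of 21.8 kcal/mol for the 4-nitrophenyl member, a gap of 3.9 kcal/mol with the propanoyl member as the lower. With the change of the kind of energy the propanoyl member's barrier moves by -1.8 kcal/mol and the 4-nitrophenyl member's by -1.8 kcal/mol: taken as the 4-nitrophenyl member's barrier less the propanoyl member's, the gap is +3.9 kcal/mol before the change and after, no move to the tenth. Across 368 counted pairs of 264 reactions in this class, 1.8 kcal/mol is the median size of a barrier's move and 0.1 kcal/mol that of a gap's; eight of ten gaps move by 0.3 kcal/mol or less; counted over the 296 pairs whose gap is called in electronic energy: the same order in the zero-point-corrected energy in 291, the other order in none, too close to call in 5; the count holds this pair too. When a further pair of the class is taken up, the gap in electronic energy stands for the gap in the zero-point-corrected energy, give or take 0.3 kcal/mol in eight cases of ten; against a gap's 0.1 kcal/mol, a barrier's own median move is 1.8 kcal/mol: twice as much or more; these numbers leave aside how near the harmonic treatment comes to the truth. For this pair the gap's move is 0.0 kcal/mol: within the 0.3 kcal/mol of eight in ten; and the order stands: the lower barrier is the propanoyl member's in electronic energy and in the zero-point-corrected energy.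

How often such an estimate holds was counted on some computed cases of the class; for further cases it may hold less often.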